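Notes to self on the aminomethyl swap between `CC(N)CN` and `[H]/N=C/N`. On seeing the structures, the forecaster thought of a group transfer around a ring of six reacting atoms. As drawn, the full step is `[H]/[N:2]=[CH:1]/N.C[CH:3]([NH2:9])[CH2:5]N>>[H]/[N:9]=[CH:3]/C.N[CH:1]([NH2:2])[CH2:5]N`. Reading the labels: C5 is the methylene carbon that carries an amino group, C3 is the neighbouring carbon that bears N9, and H9 sits on N9. In the other reactant C1 is doubly bonded to N2 and also bears an amino group. Between the reactant and product pictures, C1-C5 forms and C5-C3 breaks. Likewise N2-H9 forms and H9-N9 breaks. In the products, `[H]/[N:9]=[CH:3]/C` has the new double bond between C3 and N9, and `N[CH2:5][CH:1](N)[NH2:2]` has C1 singly bonded to N2.

Now the reasoning behind the guesses. The forecaster reasoned that the bonds made and the bonds lost would roughly balance in kind. It thought that the reactant would give up the conjugation of the amino lone pair with the double bond at C1, and that the products would offer little in return. The forecaster concluded that the step should cost energy, and that the transition state should therefore be late. On the barrier, the forecaster argued that breaking an unactivated carbon-carbon single bond in a cyclic array should be expensive. It reasoned that the amino group on the migrating carbon would do little for negative character there. The forecaster judged the carbon C1 to be a weak electrophile because of donation from its own amino group, which it thought would add to the cost. It expected an easy hydrogen transfer to the basic nitrogen and some attraction between the partners to take a little off again. On geometry, the forecaster pictured the migrating carbon between its two partners with both partial bonds long. It expected the breaking bond to be the more stretched of the two because the step should cost energy.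

The RGD1 data set gives the saddle point and the energies: electronic energies at B3LYP-D3/TZVP in the gas phase, each side as the set optimised it, each molecule on its own. Ours, on the set's geometries, are the bond orders (Wiberg, IAO basis) and the IAO charges, at B3LYP-D3(BJ)/def2-SVP. The set assigned the saddle point to this reaction with a trained classifier, and it reports no path followed from it at a DFT level.

Geometry comes ahead of energies in these notes. For the forming carbon-carbon contact, the optimised saddle point has C1-C5 measuring 2.60 Å at the transition state. On that distance: the forecast of 2.05 Å for C1-C5 was 0.55 Å too short. The bond that breaks at the same carbon appears as C5-C3 measuring 2.34 Å. The forecast of 2.25 Å for C5-C3 was 0.09 Å too short, which counts as a hit. The guess that the breaking bond would be the more stretched does not hold: the forming bond C1-C5 is the longer. The hydrogen sits between its two nitrogens with N2-H9 measuring 1.11 Å and H9-N9 measuring 1.55 Å.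

Next question: how far has each bond changed in this one picture? For the two carbon-carbon bonds, C1-C5 has made 26% of its change in bond order, and C5-C3 has made 62% of its change in bond order. For the two bonds to hydrogen, N2-H9 has made 70% of its change in bond order, and H9-N9 has made 73% of its change in bond order. Worth noting for later: C5-C3 is further along than C1-C5 at the transition state. On average the four forming and breaking bonds stand at 58% of their change in bond order at the transition state. Concerning where the saddle point stands between the two sides, the blind forecast that the transition state would be late does not hold: the transition state is central.

Energies to finish. The two sides differ by a reaction energy of 11.7 kcal/mol. For the back reaction the data set has a 58.6 kcal/mol reverse barrier above the separate products. The forward climb comes out as a barrier above the separate reactants that comes to 70.3 kcal/mol. As for that height, the blind forecast of 58.0 kcal/mol for the barrier was 12.3 kcal/mol too low.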